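The first thing a forecaster would fix on here is the phenyl group beside the nitrogen-nitrogen double bond. Let us put the whole step on the board and read it from the left: `N#CC[C:2]1=[CH:6][C@@H:8](c2ccccc2)[N:1]=[N:4][CH2:7]1>>N#CC[C:2](/[CH:6]=[CH:8]/c1ccccc1)=[CH2:7].[N:1]#[N:4]`.

As drawn, from left to right, this step is a retro-Diels-Alder loss of dinitrogen from a 3,6-dihydropyridazine to a diene.

We go round the ring by its labels. C2 carries the cyanomethyl group and is double-bonded to C6, C6 is joined to C8, C8 carries the phenyl group and is bonded to N1, N1 is double-bonded to N4, N4 is bonded to C7, and C7, a methylene, closes back onto C2. That makes a six-membered ring. Going to the right-hand side, C8-N1 and C7-N4 break, N1 and N4 leave as dinitrogen with their double bond now a triple bond, and the open chain is drawn with double bonds at C2-C7 and C8-C6, and a single bond at C6-C2 between them.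

The forecaster reasoned that the phenyl group would decide how the two breaking bonds differ. As C8-N1 stretches, radical or cationic character at C8 should spread into the phenyl ring. The forecaster judged that C7 would get little help from the cyanomethyl group on C2. It concluded that C8-N1 should be noticeably longer than C7-N4 at the saddle point. The forecaster argued that the driving force should be very large, with dinitrogen set free and a conjugated diene formed. Two particles from one would add to the steep fall in free energy. Such a fall should give an early transition state, close to the reactant, with both carbon-nitrogen bonds only moderately stretched. The forecaster expected the phenyl group to lower the barrier as well. It concluded with a figure for that barrier and a length for each breaking bond.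

Now to the calculation: the level is M06-2X/def2-TZVP//B3LYP-D3(BJ)/def2-SVP in the gas phase and the energies are given in free energy (harmonic, 1 atm), unless something else is named; a barrier is counted from the reactant at its lowest located minimum. For the whole step we write down a -57.0 kcal/mol reaction energy in free energy (harmonic, 1 atm) between the separate, relaxed molecules of the two sides at M06-2X/def2-TZVP//B3LYP-D3(BJ)/def2-SVP in the gas phase. Between the reactant and the saddle point lies a barrier of 7.3 kcal/mol in free energy (harmonic, 1 atm) above the reactant at its lowest located minimum at M06-2X/def2-TZVP//B3LYP-D3(BJ)/def2-SVP in the gas phase. The blind forecast of 27.0 kcal/mol for the barrier in free energy (harmonic, 1 atm) above the reactant at its lowest located minimum at M06-2X/def2-TZVP//B3LYP-D3(BJ)/def2-SVP in the gas phase lies 19.7 kcal/mol over the calculated value.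

What sits at that saddle point? The optimised structure has a single imaginary frequency of 442i cm-1. That mode involves both breaking bonds: of the stretching of the two breaking bonds in the imaginary mode, C8-N1 makes up 58%.

Take the bond at the phenyl-bearing carbon next. We start from C8-N1 measuring 1.52 Å at the reactant end of the path and arrive at C8-N1 measuring 1.93 Å at the transition state. The forecast of 2.15 Å for C8-N1 is 0.22 Å longer than the calculated value.

On the methylene side of the ring we have C7-N4 measuring 1.50 Å at the reactant end of the path and C7-N4 measuring 1.68 Å at the transition state. The forecast of 1.95 Å for C7-N4 is 0.27 Å longer than the calculated value.

Next comes the bonding itself, and here the bond orders are of Wiberg's kind, in the IAO basis and the charges are IAO charges, at B3LYP-D3(BJ)/def2-SVP. The breaking pair shows a C8-N1 bond order of 0.53 at the transition state and a C7-N4 bond order of 0.71. The carbon framework carries a C8-C6 bond order of 1.25, a C2-C7 bond order of 1.18 and a C6-C2 bond order of 1.59. Between the two nitrogens stands an N4-N1 bond order of 2.32.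

Measured against both ends of the path, C8-N1 stands at 43% of its change in bond order, and C7-N4 stands at 26% of its change in bond order. On average the two breaking bonds stand at 34% of their change in bond order, and the pair has a synchronicity of 0.74 at the transition state. Along the path the bonds change in one stage.

Where does that place the saddle point along the path? The blind forecast that the transition state would be early holds: the saddle point is early.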